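For the step `C/[CH:8]=[CH:5]\[CH:9]=[CH:1]/O>>C[CH:8]1[CH:1](O)[CH:9]=[CH:5]1`, which bonds change, where does the transition state lie, and how high is the barrier?

The structures come first. The open chain runs C8, C5, C9, C1, with a methyl group on C8 and a hydroxyl group on C1. The two inner carbons, C5 and C9, carry hydrogen and no other group. So both substituents sit on the two ends of the chain, the very atoms that must meet. As drawn, the reactant has double bonds at C5-C8 and C1-C9, and a single bond at C9-C5 links them. The product has a four-membered ring made of C8, C1, C9 and C5. Its methyl and hydroxyl groups stay on their carbons, which are now neighbours and the two saturated atoms of the ring. Reading across the arrow, C1-C8 forms. C1-C9 drops to a single bond, C9-C5 rises to a double bond, and C5-C8 drops to a single bond.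

From these structures one would expect an uphill closure. The forecaster reasoned that the chain would give up its conjugation and take on a four-membered ring. A transition state on such a step should lie late and should look like the product. The forecaster argued that the two ends would already have to stand close together there. It reasoned that the groups on them would have to be twisted at the same point, at a cost in energy. The forecaster assumed that the barrier would stem from this cost of closing and that the hydroxyl and methyl groups would be secondary. The forecaster reasoned that all the bond changes would occur in one concerted motion with no intermediate. The path should then pass through a single transition state.

Turning to the calculation, unless something else is named, an energy here is an electronic energy at B3LYP-D3(BJ)/def2-SVP in the gas phase, and a barrier is counted from the minimum at the reactant end of the path. For the changing bonds, the charges are IAO charges and the bond orders are of Wiberg's kind, in the IAO basis.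

Where does the transition state lie? The transition state lies at 44% of the stretch of the path in which the bonds change. At that point the gap between the two ends of the chain is what to look at, and at 44% of the stretch of the path in which the bonds change the electronic energy at B3LYP-D3(BJ)/def2-SVP in the gas phase is 58.7 kcal/mol above the minimum at the reactant end of the path, with C1-C8 at 2.26 Å (bond order 0.51).

How high does this put the step? The climb comes out as a barrier of 58.7 kcal/mol in electronic energy above the minimum at the reactant end of the path at B3LYP-D3(BJ)/def2-SVP in the gas phase. Beside it stands a barrier of 59.6 kcal/mol in electronic energy above the minimum at the reactant end of the path at ωB97M-V/def2-TZVP//B3LYP-D3(BJ)/def2-SVP in the gas phase. On the height of the climb, the blind forecast of 42.0 kcal/mol for the barrier in electronic energy above the minimum at the reactant end of the path at B3LYP-D3(BJ)/def2-SVP in the gas phase came out 16.7 kcal/mol too low.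

Now the position of the saddle point. The blind forecast that the transition state would be late does not hold: judged by how far the bond changes have come, the transition state is central.

What shape does the profile have? The forecast that the path would run in one stage holds: the path runs in one stage.

What remains is the gap between the ends of the chain on the far side of the saddle point. At 98% of the stretch of the path in which the bonds change the electronic energy at B3LYP-D3(BJ)/def2-SVP in the gas phase is 27.9 kcal/mol above the minimum at the reactant end of the path, with C1-C8 at 1.78 Å (bond order 0.88). The point at 98% of that stretch is not the path's end: its energy stands 13.7 kcal/mol above the minimum at the product end of the path. The step has a reaction energy in electronic energy between the minima at the two ends of the path at B3LYP-D3(BJ)/def2-SVP in the gas phase that comes to 14.2 kcal/mol.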